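Two bonds have to be made in `COC/[CH:3]=[CH:4]/[CH:7]=[CH2:1].FC(F)[CH:5]=[O:2]>>COC[C@H:3]1[CH:4]=[CH:7][CH2:1][O:2][C@@H:5]1C(F)F`: C3-C5 forms, and C1-O2 forms. C5-O2 drops to a single bond, C3-C4 drops to a single bond, C7-C1 drops to a single bond, and C4-C7 rises to a double bond. C3, C4, C7, C1, O2 and C5 then make up the ring of six atoms in the product, which carries the methoxymethyl group on C3 and the difluoromethyl group on C5.

The step drawn here, read from left to right, is a hetero-Diels-Alder reaction of a diene with a heterodienophile.

Where do the structures of this step come from? The saddle point and the minima on both sides were optimised at B3LYP-D3(BJ)/def2-SVP, the geometry's own level, and each other level is a single point on those structures. The transition state is exo, with the difluoromethyl group as the reference group. The setting, unless another is named: electronic energy, B3LYP-D3(BJ)/def2-SVP, the gas phase, with a barrier measured from the separated molecules.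

How far does the barrier of this one saddle point differ from level to level? Take the levels by name, those that share the name of the geometry's functional first and the two other functionals next.

For the first of them, with B3LYP-D3(BJ)/def2-SVP as the reference, B3LYP/6-31G(d)//B3LYP-D3(BJ)/def2-SVP gives a barrier, counted from the separated molecules, that is 7.8 kcal/mol higher, in electronic energy in the gas phase (this shift includes the effect of dropping the dispersion correction). Next in line, with B3LYP-D3(BJ)/def2-SVP as the reference, B3LYP-D3(BJ)/6-31G(d)//B3LYP-D3(BJ)/def2-SVP moves the barrier, counted from the separated molecules, by no more than 0.8 kcal/mol, in electronic energy in the gas phase: the two values count as about the same. Third, with B3LYP-D3(BJ)/def2-SVP as the reference, B3LYP-D3(BJ)/def2-TZVP//B3LYP-D3(BJ)/def2-SVP gives a barrier, counted from the separated molecules, that is 6.4 kcal/mol higher, in electronic energy in the gas phase.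

Turning to the other functionals, with B3LYP-D3(BJ)/def2-SVP as the reference, M06-2X/def2-TZVP//B3LYP-D3(BJ)/def2-SVP gives a barrier, counted from the separated molecules, that is 8.0 kcal/mol higher, in electronic energy in the gas phase. Finally, with B3LYP-D3(BJ)/def2-SVP as the reference, PBE0-D3(BJ)/def2-SVP//B3LYP-D3(BJ)/def2-SVP gives a barrier, counted from the separated molecules, that is 1.2 kcal/mol lower, in electronic energy in the gas phase.

How high is the barrier itself at each of these levels? Keeping the structures of the saddle point and of the minima on both sides as B3LYP-D3(BJ)/def2-SVP gave them, the barrier in electronic energy above the separated molecules in the gas phase is 12.4 kcal/mol at B3LYP-D3(BJ)/def2-SVP, 20.2 kcal/mol at B3LYP/6-31G(d), 11.6 kcal/mol at B3LYP-D3(BJ)/6-31G(d), 18.8 kcal/mol at B3LYP-D3(BJ)/def2-TZVP, 20.4 kcal/mol at M06-2X/def2-TZVP and 11.2 kcal/mol at PBE0-D3(BJ)/def2-SVP.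

Now the reaction energies, in the same sequence of levels, for the step from the two separate molecules to the ring. The reference value is a reaction energy of -33.1 kcal/mol at B3LYP-D3(BJ)/def2-SVP in the gas phase, in electronic energy, between the separate, relaxed molecules of the two sides. Next come a reaction energy of -25.1 kcal/mol at B3LYP/6-31G(d)//B3LYP-D3(BJ)/def2-SVP in the gas phase, in electronic energy, between the separate, relaxed molecules of the two sides and a reaction energy of -32.9 kcal/mol at B3LYP-D3(BJ)/6-31G(d)//B3LYP-D3(BJ)/def2-SVP in the gas phase, in electronic energy, between the separate, relaxed molecules of the two sides. The sequence goes on with a reaction energy of -24.7 kcal/mol at B3LYP-D3(BJ)/def2-TZVP//B3LYP-D3(BJ)/def2-SVP in the gas phase, in electronic energy, between the separate, relaxed molecules of the two sides. It closes with a reaction energy of -33.6 kcal/mol at M06-2X/def2-TZVP//B3LYP-D3(BJ)/def2-SVP in the gas phase, in electronic energy, between the separate, relaxed molecules of the two sides and a reaction energy of -41.6 kcal/mol at PBE0-D3(BJ)/def2-SVP//B3LYP-D3(BJ)/def2-SVP in the gas phase, in electronic energy, between the separate, relaxed molecules of the two sides.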